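The question is how the two ways of adding an aryl azide across an unsymmetrical triple bond compare, from the bonds they make to their barriers.

In the azide `Fc1cccc([N:4]=[N+:5]=[N-:6])c1` the chain of nitrogens runs N4, N5, N6: N4 carries the fluorinated aryl ring and N6 is the free end. In the alkyne `C[C:3]#[C:1]C(F)F` C3 bears the methyl group and C1 bears the difluoromethyl group. Both molecules have two different ends, which gives two orientations. Path 1 is `Fc1cccc([N:4]=[N+:5]=[N-:6])c1.C[C:3]#[C:1]C(F)F>>C[c:3]1[n:4](-c2cccc(F)c2)[n:5][n:6][c:1]1C(F)F`: N4-C3 forms and N6-C1 forms, and the aryl-bearing nitrogen ends up next to the methyl-bearing carbon. Path 2 is `Fc1cccc([N:4]=[N+:5]=[N-:6])c1.C[C:3]#[C:1]C(F)F>>C[c:3]1[n:6][n:5][n:4](-c2cccc(F)c2)[c:1]1C(F)F`: N4-C1 forms and N6-C3 forms, and the aryl-bearing nitrogen ends up next to the carbon with the difluoromethyl group.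

The forecaster reasoned that the difluoromethyl group would polarise the triple bond and give C3 the larger lobe of the unoccupied orbital. It reasoned that the occupied orbital of the azide would have its larger lobe on N4. The forecaster thought that matching the two large lobes would put N4 onto C3 and N6 onto C1. The forecaster argued that on path 2 the aryl ring would have to flank the difluoromethyl group, while on path 1 it would sit beside the small methyl group. The forecaster expected that path 1 would have the lower barrier.

Here the level is ωB97M-V/def2-TZVP//B3LYP-D3(BJ)/def2-SVP in the gas phase, energies are told in electronic energy and a barrier is measured from the complex of the two partners, save where something else is named. The blind forecast that path 1 would have the lower barrier does not hold: the barrier in electronic energy above the complex of the two partners at ωB97M-V/def2-TZVP//B3LYP-D3(BJ)/def2-SVP in the gas phase on path 2, 24.7 kcal/mol, and that on path 1, 23.8 kcal/mol, are about the same.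

What remains is how each path looks at its transition state. At that point on path 1 the reacting atoms form a ring of five atoms. By bond order is meant the Wiberg bond order in the IAO basis, at B3LYP-D3(BJ)/def2-SVP. On path 1, N6-C1 at the transition state of path 1, 2.10 Å, is shorter than N4-C3, 2.29 Å. In bond order terms, N4-C3 has covered 19% of the way to its product bond order at the transition state of path 1, and N6-C1 has covered 24% of the way to its product bond order.

Path 2 pairs the nitrogens with the opposite carbons, and N4-C1 at the transition state of path 2, 2.23 Å, is longer than N6-C3, 2.10 Å. By the same measure, N4-C1 has covered 21% of the way to its product bond order at the transition state of path 2, and N6-C3 has covered 25% of the way to its product bond order. For this pair of bonds, N6-C3 and N4-C1 are about equally far along at the transition state of path 2. As for where the saddle points lie, the transition state is early in both paths.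

Setting the two barriers side by side, the barrier in electronic energy above the complex of the two partners at ωB97M-V/def2-TZVP//B3LYP-D3(BJ)/def2-SVP in the gas phase of path 1 and that of path 2 lie 0.9 kcal/mol apart, which counts as about the same. Path 1 and path 2 lie too close to name a winner.

The same two saddle points carry a second pair of barriers. Path 1 has a barrier on path 1 of 20.7 kcal/mol in electronic energy above the complex of the two partners at B3LYP-D3(BJ)/def2-SVP in the gas phase. Path 2 has a barrier on path 2 of 20.8 kcal/mol in electronic energy above the complex of the two partners at B3LYP-D3(BJ)/def2-SVP in the gas phase.

The products are `Cc1c(C(F)F)nnn1-c1cccc(F)c1` on path 1 and `Cc1nnn(-c2cccc(F)c2)c1C(F)F` on path 2. The reaction energy in electronic energy between the minima at the two ends of the path at ωB97M-V/def2-TZVP//B3LYP-D3(BJ)/def2-SVP in the gas phase on path 1, -68.9 kcal/mol, is lower than that on path 2, -63.9 kcal/mol.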